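Which bonds have to go in `C[C:4]1=[C:5](C(F)F)[CH2:3][N:2]=[N:1][CH2:8]1>>C[C:4]([C:5](C(F)F)=[CH2:3])=[CH2:8].[N:2]#[N:1]`, and how does this step stand within its class?

The bonds to break are C3-N2 and C8-N1, the two links that tie the nitrogen pair to carbon. The step drawn here, read from left to right, is a retro-Diels-Alder loss of dinitrogen from a 3,6-dihydropyridazine to a diene. On the left stands a single molecule, a six-membered ring that runs N1, N2, C3, C5, C4, C8 and back to N1. N1 and N2 share a double bond, and so do C4 and C5. C3 and C8 are methylene carbons, each bonded to one nitrogen and one ring carbon. C4 carries a methyl group and C5 a difluoromethyl group, so the two ends of the ring's carbon-carbon double bond bear different groups. On the right stand two molecules. One is dinitrogen, in which N1-N2 is a triple bond. The other is an open-chain diene, with C3 and C8 as its two methylene ends. In it C3-C5 rises to a double bond and C4-C8 rises to a double bond, while C5-C4 drops to a single bond. Each of those two double bonds joins carbons that were already neighbours in the ring.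

All energies are electronic energies in the gas phase; the geometries come from B3LYP-D3(BJ)/def2-SVP and stay the same at both levels; each reaction energy is taken between the separate, relaxed molecules of the two sides. From B3LYP/def2-SVP to B3LYP-D3(BJ)/def2-SVP this step's reaction energy goes from -33.0 kcal/mol to -29.4 kcal/mol; the shift is +3.6 kcal/mol. Over 345 counted steps of this class, the median shift is +3.9 kcal/mol, with eight of ten between +3.3 kcal/mol and +5.6 kcal/mol; this step, one of those counted, lies inside that span. Given a further step of the class, the reaction energy at B3LYP-D3(BJ)/def2-SVP is estimated as the one at B3LYP/def2-SVP plus 3.9 kcal/mol, give or take 1.7 kcal/mol, as far as that span reaches from the median; what the margin covers is the shift's spread among the counted steps, not the error of either level. This step by the rule: -33.0 kcal/mol plus 3.9 kcal/mol comes to -29.1 kcal/mol; at B3LYP-D3(BJ)/def2-SVP the calculation gives -29.4 kcal/mol; the difference, 0.3 kcal/mol, is inside the margin. On the same geometries the more reliable ωB97M-V/def2-TZVP gives this step a reaction energy of -34.6 kcal/mol.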